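The two partners are `F[C:1](=[CH2:7])[CH:9]=[O:3]` and `C1CO[CH:5]=[CH:2]C1`. In the former, C1 bears the fluorine atom and stands between the methylene end C7 and the aldehyde carbon C9, which is doubly bonded to O3; the chain C7, C1, C9, O3 is thus a run of four atoms with alternating double and single bonds. In the latter, a ring of six atoms holds the double bond C5-C2, and C5 is joined directly to the ring oxygen, while C2 is joined to a ring methylene group. The product `F[C:1]1=[CH:9][O:3][C@H:2]2CCCO[C@H:5]2[CH2:7]1` shows what has to happen. C7-C5 forms and O3-C2 forms, so a second ring closes onto the ring already present, and the two rings share the bond between C5 and C2. Within the four-atom chain, C7-C1 drops to a single bond, C9-O3 drops to a single bond, and C1-C9 rises to a double bond. In the other partner C5-C2 drops to a single bond. Fluorine stays on C1 throughout and ends on the new double bond. At the saddle point the reacting atoms form a ring of six atoms, and its shape is endo. How high does this saddle point stand above the two molecules, and how far does the answer depend on the level at which the energy is evaluated? A convention comes before any energy: the level is B3LYP-D3(BJ)/def2-SVP in the gas phase and the energies are given in electronic energy, unless something else is named; a barrier is counted from the separated molecules. All stationary points were optimised at that level, and every other level enters as a single point on those structures. For the geometry's own level the calculation finds a barrier of 23.6 kcal/mol in electronic energy above the separated molecules at B3LYP-D3(BJ)/def2-SVP in the gas phase, along with a reaction energy in electronic energy between the separate, relaxed molecules of the two sides at B3LYP-D3(BJ)/def2-SVP in the gas phase that comes to -23.9 kcal/mol. What part of this barrier belongs to the dispersion term? Here at B3LYP-D3(BJ)/def2-SVP, in electronic energy, the D3(BJ) dispersion term lowers the barrier, counted from the separated molecules, by 7.8 kcal/mol. With that term left out, the result is a barrier of 31.3 kcal/mol in electronic energy above the separated molecules at B3LYP/def2-SVP//B3LYP-D3(BJ)/def2-SVP in the gas phase. What does the other basis set give with the dispersion term kept? The single points yield a barrier of 27.7 kcal/mol in electronic energy above the separated molecules at B3LYP-D3(BJ)/def2-TZVP//B3LYP-D3(BJ)/def2-SVP in the gas phase, and in electronic energy in the gas phase, the change from B3LYP-D3(BJ)/def2-SVP to B3LYP-D3(BJ)/def2-TZVP//B3LYP-D3(BJ)/def2-SVP raises the barrier, counted from the separated molecules, by 4.1 kcal/mol. The reaction energy is treated likewise, with a reaction energy in electronic energy between the separate, relaxed molecules of the two sides at B3LYP-D3(BJ)/def2-TZVP//B3LYP-D3(BJ)/def2-SVP in the gas phase that comes to -17.0 kcal/mol. Two further levels remain. One of them leads to a barrier of 29.8 kcal/mol in electronic energy above the separated molecules at ωB97X-D/6-311+G(d,p)//B3LYP-D3(BJ)/def2-SVP in the gas phase, and in electronic energy in the gas phase, the change from B3LYP-D3(BJ)/def2-SVP to ωB97X-D/6-311+G(d,p)//B3LYP-D3(BJ)/def2-SVP raises the barrier, counted from the separated molecules, by 6.3 kcal/mol. The other returns a barrier of 31.5 kcal/mol in electronic energy above the separated molecules at ωB97M-V/def2-TZVP//B3LYP-D3(BJ)/def2-SVP in the gas phase, and in electronic energy in the gas phase, the change from B3LYP-D3(BJ)/def2-SVP to ωB97M-V/def2-TZVP//B3LYP-D3(BJ)/def2-SVP raises the barrier, counted from the separated molecules, by 8.0 kcal/mol.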